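Put yourself in the forecaster's seat for a moment. You could see the structures, the bonds that change, the level and the medium, and you could see no number from the calculation. Here is the drawing on the board: `C[n:9]1[n:5][n:1][c:4](-c2ccccc2[N+](=O)[O-])[n:7]1>>C[N-:9][N+:7]#[C:4]c1ccccc1[N+](=O)[O-].[N:5]#[N:1]`. As drawn, from left to right, this step is a loss of dinitrogen from a 2,5-disubstituted tetrazole to a nitrile imine.

What can you read off it? The five-membered ring holds one carbon, C4, and four nitrogens. Walk round it and you meet N9, N5, N1, C4 and N7, and then you are back at N9. A methyl group sits on N9. C4 carries a benzene ring with a nitro group on the carbon next to the point of attachment. Two ring bonds break, C4-N1 and N9-N5. N5 and N1 therefore leave as dinitrogen, and the chain of N9, N7 and C4 stays behind with both of its substituents.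

Now follow the forecaster's thinking. The forecaster reasoned that breaking two ring bonds at once should cost a great deal. It thought the products should lie well above the reactant, even with dinitrogen among them. The forecaster expected the nitro group and the methyl group to help the departing fragments only modestly. It inferred a figure for the barrier from those costs.

And the transition state? The forecaster reasoned that an endothermic step should put it toward the products. Both breaking bonds should be stretched far beyond their reactant lengths. The forecaster expected C4-N1 to be the more broken of the two. It reasoned that C4 would already be rehybridising toward a linear carbon. N9-N5 should lag somewhat. The forecaster concluded that the transition state would be late.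

Now you can open the calculation. How much does all this cost? What follows is electronic energy with zero-point energy at ωB97M-V/def2-TZVP on geometries from B3LYP-D3(BJ)/def2-SVP in the gas phase wherever nothing else is named, with each barrier counted from the minimum at the reactant end of the path. Start with the overall balance, for which the calculation has a reaction energy in electronic energy with zero-point energy between the minima at the two ends of the path at ωB97M-V/def2-TZVP//B3LYP-D3(BJ)/def2-SVP in the gas phase that comes to 18.3 kcal/mol. And the climb itself? Keeping the structures of the saddle point and of the minima on both sides as B3LYP-D3(BJ)/def2-SVP gave them, the barrier in electronic energy with zero-point energy above the minimum at the reactant end of the path in the gas phase is 39.0 kcal/mol at B3LYP-D3(BJ)/def2-SVP, 38.1 kcal/mol at B3LYP/6-31G(d), 46.6 kcal/mol at M06-2X/6-311+G(d,p), 47.9 kcal/mol at ωB97X-D/6-311+G(d,p) and 48.3 kcal/mol at ωB97M-V/def2-TZVP. The blind forecast of 41.0 kcal/mol for the barrier in electronic energy with zero-point energy above the minimum at the reactant end of the path at ωB97M-V/def2-TZVP//B3LYP-D3(BJ)/def2-SVP in the gas phase came out 7.3 kcal/mol too low.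

Turn next to the saddle point, which has a single imaginary frequency of 433i cm-1. The path runs in one stage. How far has each breaking bond stretched? Take the carbon-nitrogen bond: the path starts with C4-N1 measuring 1.36 Å at the reactant end of the path, and the saddle point has C4-N1 measuring 1.80 Å at the transition state. The forecast of 2.10 Å for C4-N1 came out 0.30 Å too long. Now the nitrogen-nitrogen bond, where you begin with N9-N5 measuring 1.33 Å at the reactant end of the path and arrive at N9-N5 measuring 2.15 Å at the transition state. The forecast of 1.95 Å for N9-N5 came out 0.20 Å too short.

What does the motion across the saddle look like? C4-N1 makes up 82% of the stretching of the two breaking bonds in the imaginary mode, and N9-N5 makes up 18% of the stretching of the two breaking bonds in the imaginary mode.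

For the electrons you need a convention: bond orders are Wiberg bond orders in the IAO basis and charges are IAO charges, at B3LYP-D3(BJ)/def2-SVP. Look at the atoms at the two ends of the departing pair and at the nitrogen that keeps the methyl group. On that nitrogen you compare N9 with a charge of 0.16 e at the reactant end of the path with N9 with a charge of -0.15 e at the transition state. On the ring nitrogen bonded to carbon you compare N1 with a charge of -0.21 e at the reactant end of the path with N1 with a charge of -0.06 e at the transition state.

Which brings you to the bonds themselves. The two that tighten appear in the calculation as C4-N7 with a bond order of 1.81 and N5-N1 with a bond order of 2.51. For the two that break, the bond order of C4-N1 at the transition state, 0.53, is larger than that of N9-N5, 0.33. How far along the change are they? C4-N1 has made 61% of its change in bond order at the transition state, and N9-N5 has made 75% of its change in bond order. The forecast that C4-N1 would be the more broken of the two does not hold: N9-N5 is further along. On average the two breaking bonds stand at 68% of their change in bond order.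

That leaves the look of the transition state. The blind forecast that the transition state would be late holds: the saddle point is late.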